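`Clc1ccccc1[C:1]#[N+:4][O-:8].O=C[C:6](Cl)=[CH2:3]`

Student: How high is the barrier of this cycloaddition, and how much does the number depend on the level at which it is evaluated?

Tutor: Start with the bonds. C1-C6 forms and O8-C3 forms; these are the two new bonds, and no bond is broken outright. In `Clc1ccccc1[C:1]#[N+:4][O-:8]` the carbon C1 carries the chlorophenyl ring and is triply bonded to N4, which bears the formal positive charge, while O8 bears the negative one. In `O=C[C:6](Cl)=[CH2:3]` the carbon C6 carries both the chlorine and the aldehyde group, and C3 is the methylene end. As drawn, C1-N4 drops to a double bond and C6-C3 drops to a single bond. The product `O=C[C@@:6]1(Cl)[C:1](c2ccccc2Cl)=[N:4][O:8][CH2:3]1` then holds C6, C1, N4, O8 and C3 in one ring, with the aldehyde group and the chlorine still on C6. At the saddle point the reacting atoms form a ring of five atoms, and the aldehyde's carbonyl group lies s-trans to the reacting C6-C3 double bond.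

Now to your question, which splits into several. How high does the saddle point lie above the two molecules? What does the reaction give back? And what does each of the other levels say about the same structures? Before any energy, the convention: barriers are counted from the separated molecules; unless something else is named they are given in electronic energy, in the gas phase, at B3LYP-D3(BJ)/def2-SVP.

All geometries were optimised at B3LYP-D3(BJ)/def2-SVP; the other two levels are single points on them. For the barrier, with the saddle point and the minima on both sides kept as optimised at B3LYP-D3(BJ)/def2-SVP, the barrier in electronic energy above the separated molecules in the gas phase comes to 6.1 kcal/mol at B3LYP-D3(BJ)/def2-SVP, 12.8 kcal/mol at M06-2X/def2-TZVP and 8.4 kcal/mol at PBE0-D3(BJ)/def2-TZVP.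

Take the other levels by name, one at a time. With M06-2X/def2-TZVP, in electronic energy in the gas phase, the change from B3LYP-D3(BJ)/def2-SVP to M06-2X/def2-TZVP//B3LYP-D3(BJ)/def2-SVP raises the barrier, counted from the separated molecules, by 6.7 kcal/mol. With PBE0-D3(BJ)/def2-TZVP, in electronic energy in the gas phase, the change from B3LYP-D3(BJ)/def2-SVP to PBE0-D3(BJ)/def2-TZVP//B3LYP-D3(BJ)/def2-SVP raises the barrier, counted from the separated molecules, by 2.3 kcal/mol.

What about the other side of the step? At the geometry's own level the calculation finds a reaction energy of -35.4 kcal/mol in electronic energy between the separate, relaxed molecules of the two sides at B3LYP-D3(BJ)/def2-SVP in the gas phase. Next in the same order of names comes a reaction energy of -37.0 kcal/mol in electronic energy between the separate, relaxed molecules of the two sides at M06-2X/def2-TZVP//B3LYP-D3(BJ)/def2-SVP in the gas phase. The remaining single points come out with a reaction energy of -37.4 kcal/mol in electronic energy between the separate, relaxed molecules of the two sides at PBE0-D3(BJ)/def2-TZVP//B3LYP-D3(BJ)/def2-SVP in the gas phase.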